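Groups at the reacting atoms first, read straight off the drawing of this step: `N/[N:3]=[C:2](\O)[C:1](=O)[CH2:7]O>>N[N:3]([C:2](O)=[C:1]=O)[CH2:7]O`. Steps of two public data sets, computed anew, with the same pattern of forming, breaking and order-changing bonds between the same elements make up its class.

N3 carries an amino group and is double-bonded to C2. C2 carries a hydroxyl group, and its other neighbour is C1. C1 is a ketone carbon: its carbonyl oxygen sits on it, with C2 on one side and C7 on the other. C7 is a methylene carbon with a hydroxyl group of its own, which makes the arm on C1 a hydroxymethyl group. Note for later: the reactant is an open chain, neutral, with no ring and no formal charge anywhere, and the amino nitrogen and the hydroxyl oxygen on C7 are its two ends.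

Now the bonds. C7-C1 breaks. C7-N3 forms. The hydroxymethyl group therefore changes its point of attachment, from C1 to N3, across C2. C2-C1 rises to a double bond. C2-N3 drops to a single bond. At the saddle point C7, C1, C2 and N3 form a ring of four atoms. The groups around them stay where they are: the amino group on N3, the hydroxyl group on C2, the carbonyl oxygen on C1 and the hydroxyl group on C7 have no bond on the list of changes, and no hydrogen changes its atom.

The product is an open-chain ketene. New in it are the C7-N3 bond and the C2-C1 double bond. N3 now bears the amino group, the hydroxymethyl group and C2, all by single bonds, and C1 now bears two double bonds, one to C2 and one to its oxygen.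

On geometries from B3LYP-D3(BJ)/def2-SVP throughout: electronic energies in the gas phase, with barriers from the minimum at the reactant end of the path. 96.2 kcal/mol at M06-2X/def2-TZVP, 95.9 kcal/mol at ωB97M-V/def2-TZVP: this step's barrier moves by -0.3 kcal/mol between the two. The 282 steps of its class computed alike show -0.1 kcal/mol in the median for that change, eight of ten between -0.8 kcal/mol and +1.0 kcal/mol: this step lies inside that span. The class's median move, -0.1 kcal/mol, is small: what counts on a next step of this class computed alike is the allowance: the barrier at M06-2X/def2-TZVP with the median added came within 1.1 kcal/mol of the barrier at ωB97M-V/def2-TZVP in eight of ten or more of these steps. This step's own sum, 96.1 kcal/mol, misses its barrier at ωB97M-V/def2-TZVP by 0.2 kcal/mol: within the allowance; without the median added the miss is 0.3 kcal/mol; this step is one of the 282 steps counted.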